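The groups that sit on or next to the reacting atoms can be read off the reaction as drawn, `[CH:2]#[N+:9][S-:6].C[C:3](C)=[CH:1]C=O>>C[C:3]1(C)[CH:2]=[N:9][S:6][C@@H:1]1C=O`. As drawn, from left to right, this step is a 1,3-dipolar cycloaddition of a nitrile sulfide to an alkene. The nitrile sulfide is a chain of three heavy atoms. Its carbon end, C2, bears one hydrogen and is joined by a triple bond to N9. N9 carries the formal positive charge and is bonded to S6, the other end of the chain, which carries the formal negative charge and has no further substituent. The alkene is an unsaturated aldehyde with a trisubstituted double bond, C3-C1. C3 bears two methyl groups. C1 bears one hydrogen and the formyl group, whose carbon-oxygen double bond is drawn unchanged on both sides of the reaction.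

The reacting atoms are the two ends of the chain and the two carbons of the alkene. The step forms two bonds. C2-C3 forms between the carbon with one hydrogen and the carbon with two methyl groups. S6-C1 forms between sulfur and the carbon that bears the formyl group. C2-N9 drops to a double bond, and C3-C1 drops to a single bond. The nitrogen-sulfur bond is drawn single on both sides, and the formal charges on N9 and S6 are absent from the drawn product. What is new in `C[C:3]1(C)[CH:2]=[N:9][S:6][C@@H:1]1C=O` is a five-membered ring with sulfur and nitrogen as neighbours, in which C3 is a quaternary carbon and C1 is a stereocentre, drawn in one configuration, that now bears S6.

In this class two molecules meet at the saddle point; level, geometries and harmonic frequencies: B3LYP-D3(BJ)/def2-SVP; ideal gases, 298.15 K, 1 atm each; barriers count from the separated molecules. From electronic to Gibbs free energy a barrier adds three changes: zero-point energy, thermal enthalpy, and entropy times minus the temperature. The barrier goes from 4.2 kcal/mol in electronic energy to 17.1 kcal/mol in free energy: by +12.9 kcal/mol. By itself the entropy term is +12.4 kcal/mol: two molecules that moved freely are one unit at the saddle point, and that motion is now vibration. 491 reactions of the class are counted: their median correction is +13.3 kcal/mol, and four of five run from +12.2 kcal/mol to +14.8 kcal/mol; here it lies inside that range. Among these reactions a correction of +13.3 kcal/mol brought the electronic barrier to the one in free energy, within a margin of 1.5 kcal/mol, in at least four cases in five. 4.2 kcal/mol plus 13.3 kcal/mol makes 17.5 kcal/mol; computed: 17.1 kcal/mol; the gap, 0.4 kcal/mol, lies inside the margin.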